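`CC(=O)[C:4](C)=[N+:5]=[N-:6].COC(=O)C[C:8]#[CH:2]`

Two bonds have to be made here, C4-C8 and N6-C2, in the reaction `CC(=O)[C:4](C)=[N+:5]=[N-:6].COC(=O)C[C:8]#[CH:2]>>COC(=O)C[C:8]1=[CH:2][N:6]=[N:5][C@:4]1(C)C(C)=O`. No bond breaks in the drawing. C4-N5 drops to a single bond, and C8-C2 is triple on the left and double on the right.

As drawn, from left to right, this step is a 1,3-dipolar cycloaddition of a diazo compound to an alkyne.

On the left, C4 in `CC(=O)[C:4](C)=[N+:5]=[N-:6]` carries a methyl group and an acetyl group and is double-bonded to N5, which is double-bonded in turn to the terminal N6. N5 bears the positive formal charge and N6 the negative one. In the alkyne `[CH:2]#[C:8]CC(=O)OC`, C2 is the terminal carbon with its one hydrogen, and C8 bears a methylene group joined to the methyl ester group. So one new bond links carbon to carbon, the other links the terminal nitrogen to the terminal carbon. The product as drawn carries a five-membered ring of C4, N5, N6, C2 and C8, and it has no formal charges. C4 then holds four groups: methyl, acetyl, N5 and C8.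

To follow these atoms along the path, two conventions are needed. Unless something else is named, an energy here is an electronic energy at B3LYP-D3(BJ)/def2-SVP in the gas phase and a barrier is counted from the complex of the two partners. Also, the bond orders are of Wiberg's kind, in the IAO basis and the charges are IAO charges.

The atoms to look at are C4 with C8, and N6 with C2. 3% of the way along the stretch of the path in which the bonds change, the electronic energy at B3LYP-D3(BJ)/def2-SVP in the gas phase lies 12.6 kcal/mol above the complex of the two partners; C4-C8 measures 2.64 Å (bond order 0.06), N6-C2 measures 2.47 Å (0.07).

Where does the transition state lie? The transition state comes at 35% of the stretch of the path in which the bonds change.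

How high is it? The calculation has a 21.8 kcal/mol barrier above the complex of the two partners, in electronic energy at B3LYP-D3(BJ)/def2-SVP in the gas phase. Beside it stands a 23.5 kcal/mol barrier above the complex of the two partners, in electronic energy at ωB97M-V/def2-TZVP//B3LYP-D3(BJ)/def2-SVP in the gas phase.

How far have the two forming bonds moved in bond order at that point? At the transition state the two forming bonds stand, on average, at 29% of their change in bond order; under 40% counts as early and over 60% as late, so it is early; the per cent of the stretch measures something else, the place on the way.

At the transition state the reacting atoms form a ring of five atoms, and the carbonyl group on C4 is s-trans, its oxygen on the side of its bond to C4 away from the double bond C4-N5. The path runs in one stage.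

Past the transition state, the atoms to read again are the same two pairs, C4 with C8 and N6 with C2. 75% of the way along the stretch of the path in which the bonds change, the electronic energy at B3LYP-D3(BJ)/def2-SVP in the gas phase lies 5.5 kcal/mol below the complex of the two partners; C4-C8 measures 1.84 Å (bond order 0.78), N6-C2 measures 1.76 Å (0.84).

The path goes on beyond the point at 75% of that stretch: the energy there is still 33.1 kcal/mol above the minimum at the product end of the path. For the whole step the calculation has a -38.6 kcal/mol reaction energy between the minima at the two ends of the path, in electronic energy at B3LYP-D3(BJ)/def2-SVP in the gas phase.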